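How high is the barrier of the step `CC[N:8]=[N+:6]=[N-:2].N#Cc1cccc([C:4]#[CH:1])c1>>CC[n:8]1[n:6][n:2][cH:1][c:4]1-c1cccc(C#N)c1`, how long are its two forming bonds at the transition state, and where on the path does that point lie?

On seeing the two structures the forecaster reasoned that one ring closure would join them in a single step. The step drawn here, read from left to right, is a 1,3-dipolar cycloaddition of an azide to an alkyne. Partner A is `CC[N:8]=[N+:6]=[N-:2]`, which bears N2, N6 and N8, and partner B is `[CH:1]#[C:4]c1cccc(C#N)c1`, which bears C1 and C4. In partner A the ethyl group is bonded to N8, N6 is the central nitrogen and N2 is the free end of the chain. In partner B the aryl ring is bonded to C4, and C1 is the terminal carbon that bears hydrogen. The cyano group stands meta to the alkyne on that ring. Two bonds form, N8-C4 and N2-C1, and they close a ring of five atoms in the product, with the ethyl group and the aryl ring on neighbouring ring atoms.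

The forecaster mistook N2 for the nucleophilic end of partner A, which in an azide is the substituted nitrogen, here N8. It reasoned that C1 was the more electrophilic carbon of partner B and the easier one to reach. The forecaster expected the approach of N8 to C4 to be hampered by the meeting of the ethyl group and the aryl ring, which should stretch that forming bond at the transition state. The same approach should add to the barrier. The forecaster argued that partner A had to bend and lose stabilisation and that partner B had to distort. It expected a barrier from the weakly bound complex that would pay for this and for the entropic cost of tightening into a ring. The forecaster expected the transition state to be central along the path.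

The answer starts with the geometry of the transition state, and the first bond to look at is the one from the ethyl-bearing nitrogen to the aryl-bearing carbon. The optimised structure has an N8-C4 distance of 2.22 Å at the transition state. The forecast of 2.32 Å for N8-C4 came out 0.10 Å too long, which counts as a hit. The other forming bond joins the free end of the azide chain to the terminal carbon of partner B, and here the structure has an N2-C1 distance of 2.13 Å. The forecast of 2.15 Å for N2-C1 came out 0.02 Å too long, which counts as a hit. Both bonds belong to the ring of the product, where the calculation has an N8-C4 distance of 1.37 Å at the product end of the path and an N2-C1 distance of 1.36 Å.

Turning to the frontier orbitals, partner A has the HOMO of partner A at -7.0 eV at B3LYP-D3(BJ)/def2-SVP and the LUMO of partner A at -0.7 eV at B3LYP-D3(BJ)/def2-SVP. Partner B has the HOMO of partner B at -7.1 eV at B3LYP-D3(BJ)/def2-SVP and the LUMO of partner B at -1.9 eV at B3LYP-D3(BJ)/def2-SVP. The gap from the HOMO of partner A to the LUMO of partner B at B3LYP-D3(BJ)/def2-SVP, 5.1 eV, is smaller than the gap from the HOMO of partner B to the LUMO of partner A at B3LYP-D3(BJ)/def2-SVP, 6.4 eV.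

The energy comes next, beginning with what the two partners must pay to reach the geometry of the saddle point. What follows is free energy (low modes after Grimme, 1 atm) at ωB97M-V/def2-TZVP on geometries from B3LYP-D3(BJ)/def2-SVP in the gas phase wherever nothing else is named, with each barrier counted from the complex of the two partners. The electronic distortion energy of partner B at B3LYP-D3(BJ)/def2-SVP in the gas phase, 8.5 kcal/mol, is smaller than that of partner A, 18.7 kcal/mol. The two partners also interact at this point, with an electronic interaction energy of -14.9 kcal/mol between the two distorted partners at the transition state at B3LYP-D3(BJ)/def2-SVP in the gas phase. The 18.7 kcal/mol of electronic energy to distort partner A, the 8.5 kcal/mol of electronic energy to distort partner B and the electronic interaction energy of -14.9 kcal/mol between them add up to the barrier of 12.3 kcal/mol in electronic energy above the separated molecules at B3LYP-D3(BJ)/def2-SVP in the gas phase. Returning to the question of the barrier, the step demands a 24.0 kcal/mol barrier in free energy (low modes after Grimme, 1 atm) above the complex of the two partners at ωB97M-V/def2-TZVP//B3LYP-D3(BJ)/def2-SVP in the gas phase. The blind forecast of 28.0 kcal/mol for the barrier in free energy (low modes after Grimme, 1 atm) above the complex of the two partners at ωB97M-V/def2-TZVP//B3LYP-D3(BJ)/def2-SVP in the gas phase came out 4.0 kcal/mol too high. Beyond the saddle point the path ends in the product, and the whole step comes with a reaction energy of -63.2 kcal/mol in free energy (low modes after Grimme, 1 atm) between the minima at the two ends of the path at ωB97M-V/def2-TZVP//B3LYP-D3(BJ)/def2-SVP in the gas phase.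

That leaves the question of where on the path the transition state lies. By bond order is meant the Wiberg bond order in the IAO basis, by charge the IAO charge, at B3LYP-D3(BJ)/def2-SVP. The two new bonds stand at N8-C4 with a bond order of 0.25 at the transition state and N2-C1 with a bond order of 0.33. Within the azide chain the calculation has N8-N6 with a bond order of 1.47 and N6-N2 with a bond order of 2.11, and the alkyne unit of partner B has C4-C1 with a bond order of 2.49. Between the partners, partner A has given up 0.04 e of charge at the transition state, and partner B has taken up 0.04 e of charge at the transition state. N8-C4 stands at 20% of its change in bond order at the transition state, and N2-C1 stands at 24% of its change in bond order. N2-C1 and N8-C4 are about equally far along at the transition state, and the two forming bonds have made 22% of their change in bond order on average at the transition state. Along the path the bonds change in one stage. The blind forecast that the transition state would be central does not hold: the saddle point is early.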